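In `C[N+:5](=[CH2:8])[N-:6]C(=O)c1ccccc1.OC[C:1]#[CH:4]>>C[N:5]1[CH2:8][CH:4]=[C:1](CO)[N:6]1C(=O)c1ccccc1`, the bonds that have to be made are C8-C4 and N6-C1, and no pair of bonded atoms is drawn apart. As drawn, from left to right, this step is a 1,3-dipolar cycloaddition of an azomethine imine to an alkyne. The left side holds two molecules. The azomethine imine `[CH2:8]=[N+:5](C)[N-:6]C(=O)c1ccccc1` has an open chain of three atoms, C8, N5 and N6. C8 is a methylene carbon doubly bonded to N5; N5 carries a methyl group and the formal positive charge; N6 carries the formal negative charge and a benzoyl group, attached through its carbonyl carbon. The alkyne `[CH:4]#[C:1]CO` is propargyl alcohol: C4 is the terminal alkyne carbon and bears one hydrogen, while C1 bears the hydroxymethyl group. The new bond C8-C4 joins the methylene carbon of the azomethine imine to that terminal carbon, and the new bond N6-C1 joins the benzoyl-bearing nitrogen to the alkyne carbon with the hydroxymethyl group. C8-N5, a double bond on the left, drops to a single bond. C4-C1, a triple bond on the left, is a double bond on the right. The product `C[N:5]1[CH2:8][CH:4]=[C:1](CO)[N:6]1C(=O)c1ccccc1` is one molecule with a five-membered ring, its atoms in the order N5, C8, C4, C1, N6, and with the two nitrogens adjacent. Neither nitrogen has a formal charge there. The comparison is of electronic energies in the gas phase; the geometries come from B3LYP-D3(BJ)/def2-SVP and stay the same at both levels; each reaction energy is taken between the separate, relaxed molecules of the two sides. This step's reaction energy is -62.5 kcal/mol at M06-2X/def2-TZVP and -65.7 kcal/mol at ωB97M-V/def2-TZVP: the reaction energy shifts by -3.2 kcal/mol. Over 137 counted steps of this class, the median shift is -3.2 kcal/mol and eight of ten fall between -4.0 kcal/mol and -2.5 kcal/mol; among those counted, this step lies inside that span. As to a further step of the class, the estimate of the reaction energy at ωB97M-V/def2-TZVP is the value at M06-2X/def2-TZVP less 3.2 kcal/mol; the margin is 0.8 kcal/mol (how far the span above reaches from its median); it is the shift's spread that the margin measures: how near either level comes to the true value is another matter. On this step -62.5 kcal/mol less 3.2 kcal/mol gives -65.7 kcal/mol, which is the value computed at ωB97M-V/def2-TZVP to the tenth.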